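`C/[CH:1]=[CH:3]\[C:5](N)=[C:9](/N)O`

One bond has to be made here: C9-C1 forms, and that closes the open chain of `C/[CH:1]=[CH:3]\[C:5](N)=[C:9](/N)O` into the ring of `C[C@@H:1]1[CH:3]=[C:5](N)[C@:9]1(N)O`. No bond is broken outright. The drawn structures show the rest as a reshuffle of the two double bonds. C9-C5 drops to a single bond. C3-C1 drops to a single bond. C5-C3, the link between them, rises to a double bond. C1 carries the methyl group, C5 carries an amino group, and C9 carries both an amino group and the hydroxyl group. Both C1 and C9 become stereocentres in the product. At the saddle point the reacting atoms C1, C3, C5 and C9 form a ring of four atoms.

As a bench chemist I want one figure from such a calculation: how high is the climb to that saddle point? A second question comes with it at once. How much does the figure move when the same structures are handed to another level of theory? And is the ring paid for in energy once it is closed?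

A word on conventions comes before any energy: the level is B3LYP-D3(BJ)/def2-SVP in the gas phase and the energies are given in electronic energy, unless something else is named; a barrier is counted from the minimum at the reactant end of the path. For the ring closure the calculation gives a 48.8 kcal/mol barrier in electronic energy above the minimum at the reactant end of the path at B3LYP-D3(BJ)/def2-SVP in the gas phase. Across the whole step it gives a reaction energy in electronic energy between the minima at the two ends of the path at B3LYP-D3(BJ)/def2-SVP in the gas phase that comes to 16.0 kcal/mol.

Now the other levels, which are single points on the saddle point and the two minima as already optimised. I start with the same functional, stripped of its dispersion term, where the calculation gives a 49.5 kcal/mol barrier in electronic energy above the minimum at the reactant end of the path at B3LYP/def2-SVP//B3LYP-D3(BJ)/def2-SVP in the gas phase. As for the correction itself, at B3LYP-D3(BJ)/def2-SVP, in electronic energy, the D3(BJ) dispersion term moves the barrier, counted from the minimum at the reactant end of the path, by 0.7 kcal/mol, which counts as about the same. The reaction energy is there too, and the calculation gives a reaction energy in electronic energy between the minima at the two ends of the path at B3LYP/def2-SVP//B3LYP-D3(BJ)/def2-SVP in the gas phase that comes to 15.8 kcal/mol.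

Next comes a level that changes both functional and basis set, for which the calculation gives a 50.8 kcal/mol barrier in electronic energy above the minimum at the reactant end of the path at M06-2X/def2-TZVP//B3LYP-D3(BJ)/def2-SVP in the gas phase. In the comparison, set against B3LYP-D3(BJ)/def2-SVP, M06-2X/def2-TZVP//B3LYP-D3(BJ)/def2-SVP raises the barrier, counted from the minimum at the reactant end of the path, by 2.1 kcal/mol, both in electronic energy in the gas phase. For the step as a whole this calculation gives a reaction energy in electronic energy between the minima at the two ends of the path at M06-2X/def2-TZVP//B3LYP-D3(BJ)/def2-SVP in the gas phase that comes to 12.4 kcal/mol.

What does the last level on the same basis set make of the step? For the climb the calculation gives a 49.3 kcal/mol barrier in electronic energy above the minimum at the reactant end of the path at ωB97M-V/def2-TZVP//B3LYP-D3(BJ)/def2-SVP in the gas phase. For the ring against the open chain it gives a reaction energy in electronic energy between the minima at the two ends of the path at ωB97M-V/def2-TZVP//B3LYP-D3(BJ)/def2-SVP in the gas phase that comes to 10.3 kcal/mol. In the comparison of barriers, set against B3LYP-D3(BJ)/def2-SVP, ωB97M-V/def2-TZVP//B3LYP-D3(BJ)/def2-SVP moves the barrier, counted from the minimum at the reactant end of the path, by 0.5 kcal/mol, which counts as about the same, both in electronic energy in the gas phase.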